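Student: Looking at `[Cl:1][C:6][Cl:9].FC(F)(F)[C:2]#[C:5]C1CCC1>>FC(F)(F)[C:2]1=[C:5](C2CCC2)[C@:6]1([Cl:1])[Cl:9]`, which bonds must be made and broken, and what do I carry from this step to a further one of its class?

Tutor: Two bonds have to be made, C6-C2 and C6-C5, both at the one carbon C6, and the drawing has no bond that breaks. As drawn, from left to right, this step is an addition of a singlet carbene to an alkyne (a cyclopropene forms). On the left stand two molecules. One is dichlorocarbene, whose carbon C6 bears the two chlorine atoms Cl1 and Cl9 and has no other neighbour. The other is an alkyne with a triple bond between C2 and C5. C2 carries a trifluoromethyl group, and C5 carries a cyclobutyl group, a four-membered ring of carbon atoms. The two ends of the triple bond therefore bear different groups. On the right stands one molecule, whose three-membered ring is made of C2, C5 and C6. Between C2 and C5 the drawing has a double bond in place of the triple bond. C6 is now a ring carbon with four neighbours: C2, C5, Cl1 and Cl9. The comparison is of electronic energies in the gas phase; the geometries come from B3LYP-D3(BJ)/def2-SVP and stay the same at both levels; by reaction energy is meant the difference between the separate, relaxed molecules of the two sides. At M06-2X/def2-TZVP this step's reaction energy is -70.4 kcal/mol; at ωB97M-V/def2-TZVP it is -68.2 kcal/mol: the reaction energy shifts by +2.2 kcal/mol. In this class, with 239 steps counted, the shift has its median at +2.7 kcal/mol; +1.9 kcal/mol to +3.4 kcal/mol holds eight of ten; this step, one of those counted, lies inside that span. With a further step of this class in hand, the class's rule gives its reaction energy at ωB97M-V/def2-TZVP as the one at M06-2X/def2-TZVP plus 2.7 kcal/mol; the margin is 0.8 kcal/mol, as far as that span reaches from the median; that margin is on the change of level alone. Worked on this step, -70.4 kcal/mol plus 2.7 kcal/mol makes -67.7 kcal/mol, against -68.2 kcal/mol at ωB97M-V/def2-TZVP; the difference, 0.5 kcal/mol, is inside the margin.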